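I start at the reactant end, with every bond still as drawn. The step as drawn is `CO[CH:3](OC)[C@:1](O)([O-:8])[C:2](C(C)C)=[O:6]>>CO[CH:3](OC)[C@:2](C(C)C)([C:1](O)=[O:8])[O-:6]`. The step drawn here, read from left to right, is a 1,2-shift of a carbon group in the hydroxide adduct of an aliphatic 1,2-diketone, the migration step of the benzilic acid rearrangement.

I read the left side atom by atom. C1 carries four groups: a hydroxyl group, the oxygen O8 with the formal negative charge, C3 and C2. C3 is a carbon with two methoxy groups and one hydrogen. C2 carries an isopropyl group and a double bond to O6.

Now the right side. C3, still with its two methoxy groups and its hydrogen, stands on C2. C2 has four groups: C3, the isopropyl group, C1 and O6. O6 holds the formal negative charge. C1 has three neighbours: the hydroxyl oxygen, O8 and C2. O8 is doubly bonded to it.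

I commit to the bookkeeping. One bond forms, C3-C2. One bond breaks, C1-C3. The group on C3 moves across from C1 to its neighbour C2, while C1 and C2 stay joined. C2-O6 drops to a single bond. O8-C1 rises to a double bond. The formal negative charge passes from O8 to O6. The hydroxyl group stays on C1, and the isopropyl group stays on C2.

Those are the drawn facts. Now I need numbers, and I fix their terms. The level is B3LYP-D3(BJ)/ma-def2-SVP (with p functions on hydrogen) in a conductor-like polarizable continuum model of water, the energies are given in electronic energy and a barrier is counted from the minimum at the reactant end of the path, unless something else is named; the geometries were optimised in that medium too. Bond orders are Wiberg bond orders in the IAO basis and charges are IAO charges.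

I put my eye on C3, the atom that has to pass from C1 to C2: 24% into the stretch of the path in which the bonds change, the electronic energy at B3LYP-D3(BJ)/ma-def2-SVP (with p functions on hydrogen) in a conductor-like polarizable continuum model of water stands at 16.1 kcal/mol above the minimum at the reactant end of the path; C3-C2 is 2.36 Å long (bond order 0.07), C1-C3 is 1.87 Å long (0.64).

Where does the transition state lie? The transition state comes at 44% of the stretch of the path in which the bonds change. How high does the climb reach? The calculation finds a barrier of 20.6 kcal/mol at B3LYP-D3(BJ)/ma-def2-SVP (with p functions on hydrogen) in a conductor-like polarizable continuum model of water, in electronic energy, above the minimum at the reactant end of the path. Beside it stands a barrier of 25.7 kcal/mol at ωB97M-V/def2-TZVP//B3LYP-D3(BJ)/ma-def2-SVP (with p functions on hydrogen) in a conductor-like polarizable continuum model of water, in electronic energy, above the minimum at the reactant end of the path. How far has the change in bond order gone at the transition state? The two forming and breaking bonds have made 46% of their change in bond order at the transition state, on average: by that measure (under 40% early, over 60% late) it is central; where it lies on the way, in per cent of the stretch, is another measure. The path runs in one stage.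

Then I return to C3 and the same two bonds: 76% into the stretch of the path in which the bonds change, the electronic energy at B3LYP-D3(BJ)/ma-def2-SVP (with p functions on hydrogen) in a conductor-like polarizable continuum model of water stands at 13.2 kcal/mol above the minimum at the reactant end of the path; C3-C2 is 1.95 Å long (bond order 0.61), C1-C3 is 2.42 Å long (0.08). At 76% of that stretch the path is not yet at its end: the energy there lies 17.3 kcal/mol above the minimum at the product end of the path. The step has a reaction energy of -4.1 kcal/mol at B3LYP-D3(BJ)/ma-def2-SVP (with p functions on hydrogen) in a conductor-like polarizable continuum model of water, in electronic energy, between the minima at the two ends of the path.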